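Let us put the two molecules up side by side: the propanoyl member `CCC(=O)[C:6](=[CH2:7])[CH2:8][N+:4](C)(C)[O-:2]` and the methoxymethyl member `COC[C:6](=[CH2:7])[CH2:8][N+:4](C)(C)[O-:2]`. In each, the terminal methylene C7 is double-bonded to C6, and C6 also carries the methylene C8, which is bonded to N4. N4 bears two methyl groups and the oxide oxygen O2, with a formal positive charge on nitrogen and a negative one on oxygen. The one thing we vary is the group on C6: a propanoyl ketone in one molecule, a methoxymethyl ether in the other. That group sits next to C7 and next to C8, the two carbons that gain or lose a bond.

For the propanoyl member we draw the reaction as `CCC(=O)[C:6](=[CH2:7])[CH2:8][N+:4](C)(C)[O-:2]>>CCC(=O)[C:6]([CH2:7][O:2][N:4](C)C)=[CH2:8]`. C7-O2 forms and C8-N4 breaks, while C7-C6 drops to a single bond and C6-C8 rises to a double bond. The methoxymethyl member is drawn with the same bond changes.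

The forecaster reasoned that the methoxymethyl group would act as an insulator and set the baseline barrier. The forecaster reasoned that the propanoyl carbonyl would make C7 a Michael-type acceptor for the oxide oxygen. It argued that developing negative character would also be delocalized into that carbonyl. It judged that this polar acceleration would outweigh the conjugation in the reactant, and it expected the propanoyl member to have the lower barrier. It also reasoned that the benefit would be indirect with the group on C6.

The level is ωB97M-V/def2-TZVP//B3LYP-D3(BJ)/def2-SVP in the gas phase, the energies are given in electronic energy and a barrier is counted from the reactant at its lowest located minimum, unless something else is named. The blind forecast that the propanoyl member would have the lower barrier holds: the barrier in electronic energy above the reactant at its lowest located minimum at ωB97M-V/def2-TZVP//B3LYP-D3(BJ)/def2-SVP in the gas phase for the methoxymethyl member, 25.3 kcal/mol, is higher than that for the propanoyl member, 17.3 kcal/mol. On the size of the gap, the blind forecast of 3.0 kcal/mol for the gap by which the propanoyl member would lie below the other, both barriers taken in electronic energy above the reactant at its lowest located minimum at ωB97M-V/def2-TZVP//B3LYP-D3(BJ)/def2-SVP in the gas phase, came out 5.0 kcal/mol too small. From the propanoyl member to the methoxymethyl member, the barrier in electronic energy above the reactant at its lowest located minimum at ωB97M-V/def2-TZVP//B3LYP-D3(BJ)/def2-SVP in the gas phase of the methoxymethyl member lies 8.0 kcal/mol above that of the propanoyl member. Beside that we write a second pair of barriers: the barrier in electronic energy above the reactant at its lowest located minimum at B3LYP-D3(BJ)/def2-SVP in the gas phase for the propanoyl member, 10.0 kcal/mol, is lower than that for the methoxymethyl member, 14.7 kcal/mol.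

Now we go to the two transition states. We start with the forming bond, C7-O2, on one carbon next to C6. C7-O2 at the transition state of the methoxymethyl member, 2.17 Å, is longer than that bond at the transition state of the propanoyl member, 1.98 Å. Then comes the breaking bond, C8-N4, on the other carbon next to C6. C8-N4 at the transition state of the propanoyl member, 1.96 Å, is shorter than that bond at the transition state of the methoxymethyl member, 2.18 Å.

Now we ask how far each bond has come. Bond orders are Wiberg bond orders in the IAO basis, at B3LYP-D3(BJ)/def2-SVP. The mean share of their change in bond order that the two forming and breaking bonds have made at the transition state of the propanoyl member, 43%, and that at the transition state of the methoxymethyl member, 47%, are about the same. Bond by bond, at the transition state of the propanoyl member, C8-N4 and C7-O2 are about equally far along, and C8-N4 is further along than C7-O2 at the transition state of the methoxymethyl member. On how evenly the bonds change, the synchronicity at the transition state of the methoxymethyl member, 0.68, is smaller than that at the transition state of the propanoyl member, 0.96. As for the place of the saddle point on the path, the transition state is central in both members. At the end of the step stand the products, and the reaction energy in electronic energy between the reactant and the product, each at its lowest located minimum at ωB97M-V/def2-TZVP//B3LYP-D3(BJ)/def2-SVP in the gas phase for the propanoyl member, -10.6 kcal/mol, and that for the methoxymethyl member, -11.2 kcal/mol, are about the same.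

And the C8-N4 distance at the transition state, set beside the barrier?

In this pair the lower barrier in electronic energy above the reactant at its lowest located minimum at ωB97M-V/def2-TZVP//B3LYP-D3(BJ)/def2-SVP in the gas phase goes with the shorter C8-N4 distance at the transition state.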